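The forecaster had the two drawn molecules, the bonds that change, the level and the medium to go on, and it had no number from the calculation: no energy, no length, no bond order.

The reaction as drawn is `c1ccc([C:1]#[N+:4][S-:8])cc1.C[Se][CH:6]=[CH2:9]>>C[Se][C@H:6]1[S:8][N:4]=[C:1](c2ccccc2)[CH2:9]1`. The step drawn here, read from left to right, is a 1,3-dipolar cycloaddition of a nitrile sulfide to an alkene. Partner A is `[S-:8][N+:4]#[C:1]c1ccccc1`, which bears C1, N4 and S8, and partner B is `[CH2:9]=[CH:6][Se]C`, which bears C6 and C9.

Read the drawing from left to right. In partner A a chain of three atoms runs from C1 through N4 to S8, with a phenyl ring on C1, a formal positive charge on N4 and a formal negative charge on S8. Partner B is an alkene: C6 carries the methylseleno group and C9 is a bare methylene end. C1-C9 forms and S8-C6 forms, while C1-N4 drops to a double bond and C9-C6 drops to a single bond. The product is a five-membered ring with sulfur and nitrogen side by side, and it keeps both the phenyl ring and the methylseleno group.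

From these structures the forecaster reasoned that the methylseleno group would polarize the alkene and make C9 its nucleophilic end. It expected the phenyl-bearing C1 to be the electrophilic end that accepts this electron density. The forecaster concluded that C1-C9 should run ahead of S8-C6. The forecaster reasoned that the large size of sulfur should leave the lagging S8-C6 contact stretched past C1-C9. The forecaster judged partner A a reactive dipole and partner B an electron-rich alkene. It thought the orbital match between them should be good, and it expected the barrier above the complex of the two partners to reflect that. Both forming bonds should still be long at the saddle point, and the dipole should be only partly bent, so the forecaster concluded that the transition state would lie early.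

Now to the calculation. The saddle point found there has a single imaginary frequency of 311i cm-1, and the path runs in one stage.

Take the carbon-carbon contact. The optimised structure has a C1-C9 distance of 2.20 Å at the transition state. The forecast of 2.20 Å for C1-C9 turned out exactly right, which counts as a hit. On the sulfur side the saddle point shows an S8-C6 distance of 2.94 Å. The forecast of 2.55 Å for S8-C6 turned out 0.39 Å too short. The path ends with a C1-C9 distance of 1.52 Å at the product end of the path and an S8-C6 distance of 1.85 Å. Of the stretching of the two forming bonds in the imaginary mode, C1-C9 makes up 80%.

How far have the bonds come at the saddle point? Here by bond order is meant the Wiberg bond order in the IAO basis, by charge the IAO charge, at B3LYP-D3(BJ)/def2-SVP. The two new bonds stand at a C1-C9 bond order of 0.31 at the transition state and an S8-C6 bond order of 0.20. The two old ones stand at a C1-N4 bond order of 2.11 and a C9-C6 bond order of 1.63. C1-C9 has covered 31% of the way to its product bond order, and S8-C6 has covered 20% of the way to its product bond order. The two forming bonds have made 26% of their change in bond order on average. The blind forecast that the transition state would be early holds: the transition state is early.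

What does the climb cost? Here the level is ωB97M-V/def2-TZVP//B3LYP-D3(BJ)/def2-SVP in the gas phase, energies are told in electronic energy and a barrier is measured from the complex of the two partners, save where something else is named. The price of getting the partners into shape is one side of the account: the electronic distortion energy of partner B at B3LYP-D3(BJ)/def2-SVP in the gas phase, 5.4 kcal/mol, is smaller than that of partner A, 13.6 kcal/mol. The other side is an electronic interaction energy of -15.6 kcal/mol between the two distorted partners at the transition state at B3LYP-D3(BJ)/def2-SVP in the gas phase. From end to end the path has a reaction energy of -45.1 kcal/mol between the minima at the two ends of the path, in electronic energy at ωB97M-V/def2-TZVP//B3LYP-D3(BJ)/def2-SVP in the gas phase.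

Last comes the height of the barrier itself. With the saddle point and the minima on both sides kept as optimised at B3LYP-D3(BJ)/def2-SVP, the barrier in electronic energy above the complex of the two partners in the gas phase comes to 12.0 kcal/mol at B3LYP-D3(BJ)/def2-SVP, 16.0 kcal/mol at M06-2X/def2-TZVP, 10.9 kcal/mol at PBE0-D3(BJ)/def2-SVP, 16.6 kcal/mol at ωB97X-D/def2-TZVP and 15.7 kcal/mol at ωB97M-V/def2-TZVP. The blind forecast of 13.5 kcal/mol for the barrier in electronic energy above the complex of the two partners at ωB97M-V/def2-TZVP//B3LYP-D3(BJ)/def2-SVP in the gas phase turned out 2.2 kcal/mol too low.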